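The groups flanking the turning bond are what I read first on any scaffold, and this set gives us plenty to read. Both geometries and energies were obtained with OrbMol v2, which is a neural network potential.

Take `O=C(O)C1([S:7][c:8]2nc3nccc[c:5]3[n:1]2-[c:6]2[cH:2]cc(C3CC3)c3cccc[c:4]32)CCC1`, case A, where N1-C6 joins a fused imidazole and pyridine system to a naphthalene carrying a cyclopropyl ring. S7 leads out to a cyclobutane ring with a carboxylic acid on the same carbon. Of the four atoms beside the axis of case A, C8 bears a sulfur substituent, C5 belongs to a fused ring, C4 belongs to a fused ring and C2 bears a hydrogen.

Then there is `Cc1ccc[c:11](-[c:16]2nn3[c:9]([c:10]2-[c:13]2[c:12]4cccc(F)c4nc[cH:14]2)CCC3)n1`, case B, where C10-C13 joins a pyrazole to a quinoline with a fluorine on its carbocyclic ring. The pyrazole is fused to a saturated five-membered ring and carries a methylpyridine, attached through C11. Around C10-C13 of case B, C12 belongs to a fused ring, C14 bears a hydrogen, C16 bears an aryl ring and C9 belongs to a fused ring. The group joined through C11-C16 of case B turns as well.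

Last comes `CCNC(=O)c1[nH]c2c(=O)n(C)[cH:19][c:23](-[c:17]3[c:20](-c4c(C)cccc4C)ccc(S(=O)(=O)CC)[cH:22]3)[c:18]2[cH:24]1`, case C, where C23-C17 joins a pyridone, fused to a pyrrole with an ethyl amide on it, to a benzene ring carrying an ethyl sulfone. The pyridone nitrogen has a methyl group, and the aryl ring on C20 is a phenyl with a methyl on each side of its attachment point. Next to the axis of case C, C20 bears an aryl ring, C22 bears a hydrogen, C18 belongs to a fused ring and C19 bears a hydrogen.

Each shows a biaryl-type turn through the plane. Now run each scaffold through the turn and watch which atoms meet. Going through the plane brings C8 of case A past C2 and C5 past C4. The angle between the two ring planes of case A reads 20° at the top of the barrier, against about 75° in the starting form and about 80° in the final form. Where C8 of case A passes C2, the nearest approach is S7···H2 at 2.32 Å. Going through the plane brings C16 of case B past C14 and C9 past C12. The twist about C10-C13 of case B goes from about 65° in the starting form to 8° at the top of the barrier and to about 55° in the final form. Where C16 of case B passes C14, C11···H14 closes to 2.21 Å at the top of the barrier. At the top of the barrier C18 of case C faces C22 and C19 faces C20. The angle between the two ring planes of case C moves from about 45° through 1° at the top of the barrier to about 45°. At the top of the barrier, where C18 of case C meets C22, H24···H22 is down to 1.68 Å.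

How do the barriers rank? The potential mimics ωB97M-V with def2-TZVPD. All the figures here were read off in the same way, for the whole molecule each time. The zero is the first minimum, in gas-phase electronic energy. My notes open with a 29.4 kcal/mol barrier for case A. Each barrier comes from one starting conformer only. Next comes a climb of 14.7 kcal/mol to the saddle point for case B, and the list ends with a climb of 7.2 kcal/mol to the saddle point for case C. End minus start of case A is 0.1 kcal/mol, too little to call one the lower. Counted from the start, the final form of case B is 2.7 kcal/mol higher. End minus start of case C comes to 0.9 kcal/mol, and the two count as level. A single transition state was located per molecule, and others may exist. Keep the whole scaffold in view when reading across the set. These molecules differ in more than the groups next to the axis. Put in order, the answer reads as follows. Ranked by rising barrier: case C, case B, case A.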